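`CC(C)/[CH:3]=[S+:5]/[O-:7].C/[CH:6]=[CH:2]/OC(F)(F)F>>CC(C)[C@@H:3]1[S:5][O:7][C@@H:6](C)[C@@H:2]1OC(F)(F)F`

`CC(C)/[CH:3]=[S+:5]/[O-:7].CC/[CH:2]=[CH:6]/C>>CC[C@H:2]1[C@@H:3](C(C)C)[S:5][O:7][C@@H:6]1C`

One class holds both reactions shown: taken from left to right as drawn, either one is a 1,3-dipolar cycloaddition of a sulfine (a thiocarbonyl oxide) to an alkene.

Common to the trifluoromethoxy member and the ethyl member is the molecule that supplies C3, S5 and O7: the same sulfine, with an isopropyl group on C3, a formal positive charge on S5 and a formal negative charge on O7. Beside it on the left-hand side of each reaction stands an open-chain alkene with the double bond C2-C6 and a methyl group on C6. The right-hand side of each reaction is a single molecule, a saturated five-membered ring of C3, S5, O7, C6 and C2. This ring has two bonds that the left-hand side lacks, C3-C2 and O7-C6. The double bond C3-S5 drops to a single bond, and so does the double bond C2-C6; the formal charges on S5 and O7 are gone. The one group changed between the members stands on C2: the trifluoromethoxy group, attached through its oxygen atom, in the trifluoromethoxy member, and the ethyl group, attached through its methylene carbon, in the ethyl member. On the left-hand side C2 is an alkene carbon bearing that group; on the right-hand side it is a ring carbon bearing it, so on either side the group sits directly on an atom whose bonds change.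

Two reaction energies within 1.0 kcal/mol of each other are too close to call; otherwise the more negative one is named as the lower; structures are not part of the comparison: reactants and products are those of B3LYP-D3(BJ)/def2-SVP, and so are the harmonic frequencies; only the kind of energy changes; level and medium stay B3LYP-D3(BJ)/def2-SVP and the gas phase; either member's reaction energy is a difference between the separate, relaxed molecules of the two sides: right-hand side less left-hand side; free energy is meant at 298.15 K, with each molecule as an ideal gas at 1 atm; where two molecules become one, the free motion of two is traded for vibration in one, and the entropy so lost puts the reaction energy in free energy above the electronic one. In electronic energy, -46.2 kcal/mol is computed as the reaction energy of the trifluoromethoxy member, -43.7 kcal/mol as that of the ethyl member, so that the trifluoromethoxy member lies 2.5 kcal/mol lower. The trifluoromethoxy member's reaction energy in free energy amounts to -26.6 kcal/mol, the ethyl member's to -23.9 kcal/mol; the difference comes to 2.7 kcal/mol, and the lower value belongs to the trifluoromethoxy member. The ethyl member's reaction energy less the trifluoromethoxy member's equals the energy of an exchange on paper, in which the ethyl member's reaction runs forwards and the trifluoromethoxy member's backwards. The trifluoromethoxy member's reaction energy shifts by +19.6 kcal/mol between electronic energy and free energy; the ethyl member's shifts by +19.8 kcal/mol: the difference goes from +2.5 kcal/mol to +2.7 kcal/mol, a change of 0.2 kcal/mol. For 480 pairs from 376 reactions of the class, 0.5 kcal/mol is the median size of a difference's change, 18.6 kcal/mol that of a reaction energy's shift; in eight pairs out of ten the change is 1.0 kcal/mol or less; ranking is possible in electronic energy for 374 pairs: in free energy the ranking comes out the same in 337, opposite in none, too close to call in 37; this pair was itself counted. For one more pair from the class, estimate the difference in free energy by the one in electronic energy; eight times out of ten the two lie within 1.0 kcal/mol; the lower member stays the lower in 337 of 374 pairs that can be ranked; the 0.5 kcal/mol of a difference compares with 18.6 kcal/mol for a reaction energy on its own: at least double; the 1.0 kcal/mol reflects how the differences scatter, not how accurate the harmonic treatment is. Held against that rule, this pair's difference changes by 0.2 kcal/mol, within the rule's 1.0 kcal/mol; the ranking is the same both times: the trifluoromethoxy member lies lower in electronic energy and in free energy.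

How often such an estimate holds was counted on some computed cases of the class; for further cases it may hold less often.

A basis as small as def2-SVP describes oxidised sulfur poorly. The electronic reaction energies are better taken from ωB97M-V/def2-TZVP, which on the same geometries gives -37.0 kcal/mol for the trifluoromethoxy member and -35.0 kcal/mol for the ethyl member.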